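`C[C:1](=[O:4])[N:2](C(F)(F)F)[Si:6](C)(C)C>>C/[C:1]([O:4][Si:6](C)(C)C)=[N:2]\C(F)(F)F`

`C[C:1](=[O:4])[N:2](c1ccncc1)[Si:6](C)(C)C>>C/[C:1]([O:4][Si:6](C)(C)C)=[N:2]\c1ccncc1`

One class holds both reactions shown: taken from left to right as drawn, either one is a 1,3-shift of a silyl group from nitrogen to oxygen.

In both reactions the atoms whose bonds change are the same: C1, the carbon that bears a methyl group; N2; O4; and Si6, the silicon of a trimethylsilyl group. The left-hand side of each reaction is a single molecule, an amide whose nitrogen N2 carries the trimethylsilyl group. The right-hand side is also a single molecule, a silyl imidate, with the trimethylsilyl group on oxygen. The right-hand side has the Si6-O4 bond, which the left-hand side lacks, and the Si6-N2 bond is gone. N2-C1 rises to a double bond, and C1-O4 drops to a single bond. The one group that is changed is the substituent on N2: a trifluoromethyl group in the trifluoromethyl member, a 4-pyridyl group in the 4-pyridyl member. On both sides of each reaction this group sits directly on N2, an atom whose bonds change. In the trifluoromethyl member, its three fluorine atoms stand two bonds from N2. In the 4-pyridyl member, a carbon of the six-membered ring is attached to N2, and the ring nitrogen lies para to that carbon, four bonds from N2.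

The structures of reactants and products were optimised once, at B3LYP-D3(BJ)/def2-SVP, and both levels use them; lower means further towards the negative; at 1.0 kcal/mol or less apart, two reaction energies are too close to call; the reaction energies compared are electronic ones, for the gas phase; a reaction energy is, for both members, the difference between the reactant and the product, each at its lowest located minimum, left-hand side subtracted from right-hand side. The reaction energies at B3LYP/def2-SVP are -3.7 kcal/mol (the trifluoromethyl member) and -3.1 kcal/mol (the 4-pyridyl member), 0.6 kcal/mol from each other: no lower member is named. At B3LYP-D3(BJ)/def2-SVP the trifluoromethyl member shows a reaction energy of -1.5 kcal/mol, the 4-pyridyl member one of 0.8 kcal/mol; the two differ by 2.3 kcal/mol, with the trifluoromethyl member the lower. The 4-pyridyl member's reaction energy less the trifluoromethyl member's equals the energy of an exchange on paper, in which the 4-pyridyl member's reaction runs forwards and the trifluoromethyl member's backwards. From B3LYP/def2-SVP to B3LYP-D3(BJ)/def2-SVP, +2.2 kcal/mol is the shift of the trifluoromethyl member's reaction energy and +3.9 kcal/mol that of the 4-pyridyl member's; the difference reads +0.6 kcal/mol at B3LYP/def2-SVP and +2.3 kcal/mol at B3LYP-D3(BJ)/def2-SVP and so changes by 1.7 kcal/mol. From 171 reactions of this class 244 pairs were formed and counted: signs aside, the median is 1.9 kcal/mol for a reaction energy's shift and 0.2 kcal/mol for a difference's change, and 0.5 kcal/mol bounds the change in eight pairs out of ten; a lower member can be named at B3LYP/def2-SVP in 115 pairs: at B3LYP-D3(BJ)/def2-SVP the same member is lower in 104, the other in none, and the call is too close in 11; this pair was itself counted. On a further pair from this class, the difference at B3LYP/def2-SVP is kept as the estimate at B3LYP-D3(BJ)/def2-SVP, with 0.5 kcal/mol either way covering eight cases out of ten; in 104 of the 115 ranked pairs the lower member stays the same; single reaction energies are shifted at least twice as much, 1.9 kcal/mol against 0.2 kcal/mol in the median; agreement between the two settings is counted; the accuracy of either level is a separate matter. For this pair the rule is off by 1.7 kcal/mol, a miss outside the 0.5 kcal/mol that covers eight pairs in ten; the call is too close at B3LYP/def2-SVP; at B3LYP-D3(BJ)/def2-SVP the lower reaction energy belongs to the trifluoromethyl member.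

How often such an estimate holds was counted on some computed cases of the class; for further cases it may hold less often.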